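Notes to self on the double hydrogen shift in `CC(C)(C=O)C(N)O`. The forecaster could see the two drawn structures, the bonds that change, the level and the medium. It could see no energy, no optimised geometry and no bond order.

What the drawing says, labels included: `CC(C)([CH:4]=[O:7])[CH:8](N)[OH:9]>>CC(C)([CH2:4][OH:7])[C:8](N)=[O:9]`. C4 is the aldehyde carbon and O7 its oxygen. C8 carries the amino group, the hydroxyl oxygen O9 and the hydrogen H8. C4 and C8 hang on the same quaternary carbon, which also bears the two methyl groups. H8 moves from carbon to carbon: C8-H8 breaks and C4-H8 forms. H9 moves from oxygen to oxygen: O9-H9 breaks and O7-H9 forms. In the drawn product `CC(C)([CH2:4][OH:7])[C:8](N)=[O:9]`, C8-O9 rises to a double bond and C4-O7 drops to a single bond. The reacting atoms form a ring of six atoms at the transition state.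

Now the forecast, kept short. The forecaster pictured H8 leaving C8 as a hydride-like unit while H9 crosses as a proton. It reasoned that the two carbons share one neighbour, so the bridge carrying H8 would have to be sharply bent. The forecaster thought the two methyl groups would press C4 and C8 toward each other, but that the bridge would still need a compressed geometry. The forecaster argued that the amino group would feed electron density toward C8 as H8 departs. It reasoned that the proton arriving at O7 would make C4 readier to accept H8. Even with this help, the forecaster expected a costly climb for a double shift through such a bent arrangement. The forecaster judged the product side to be lower in energy, with the amide as the main gain. From that it expected C4-H8 to be still rather stretched at the saddle point, and it expected H9 to sit about midway between its two oxygens. For the position of the transition state the forecaster guessed central.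

On to the calculation, geometry first. For the hydrogen arriving at the aldehyde carbon, the optimised saddle point has C4-H8 measuring 1.52 Å at the transition state. On this distance, the forecast of 1.35 Å for C4-H8 came out 0.17 Å too short. For reference, the finished bond shows up as C4-H8 measuring 1.11 Å at the product end of the path. The bond that H8 is leaving comes out as C8-H8 measuring 1.61 Å at the transition state, against C8-H8 measuring 1.11 Å at the reactant end of the path.

Next the proton. Toward its new oxygen the saddle point has O7-H9 measuring 1.57 Å at the transition state. The forecast of 1.20 Å for O7-H9 came out 0.37 Å too short. On the side of the old oxygen I note O9-H9 measuring 1.03 Å, to be set beside O9-H9 measuring 0.97 Å at the reactant end of the path.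

How far has each bond come? A definition is needed here: by bond order is meant the Wiberg bond order in the IAO basis, by charge the IAO charge, at B3LYP-D3(BJ)/def2-SVP. For the pair around H8, C8-H8 has covered 61% of the way to its product bond order at the transition state, and C4-H8 has covered 46% of the way to its product bond order. For the pair around H9, O9-H9 has covered 19% of the way to its product bond order, and O7-H9 has covered 18% of the way to its product bond order. Across the two transfers, at the transition state, C4-H8 is further along than O7-H9, and at the transition state, C8-H8 is further along than O9-H9. The same shows in the sequence: along the path C4-H8 changes before O7-H9, while along the path O7-H9 and O9-H9 change together. Still, the path runs in one stage. The spread among the four bonds is condensed into a synchronicity of 0.68 at the transition state. To condense the progress as well, on average the four forming and breaking bonds stand at 36% of their change in bond order at the transition state. Where the saddle point lies on the path: the blind forecast that the transition state would be central does not hold: the saddle point is early.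

The charge on the travelling hydrogen is worth keeping: the calculation puts 0.10 e on H8 at the reactant end of the path and -0.08 e on H8 at the transition state. Its donor carbon carries 0.20 e on C8 at the reactant end of the path and then 0.38 e on C8 at the transition state.

Energies come at the end. Convention for these notes: what follows is electronic energy at ωB97M-V/def2-TZVP on geometries from B3LYP-D3(BJ)/def2-SVP in the gas phase wherever nothing else is named, with each barrier counted from the minimum at the reactant end of the path. Between the two ends, the step has a reaction energy of -17.1 kcal/mol in electronic energy between the minima at the two ends of the path at ωB97M-V/def2-TZVP//B3LYP-D3(BJ)/def2-SVP in the gas phase. The climb to the six-atom ring is a barrier in electronic energy above the minimum at the reactant end of the path at ωB97M-V/def2-TZVP//B3LYP-D3(BJ)/def2-SVP in the gas phase that comes to 48.7 kcal/mol. As for the height, the blind forecast of 36.0 kcal/mol for the barrier in electronic energy above the minimum at the reactant end of the path at ωB97M-V/def2-TZVP//B3LYP-D3(BJ)/def2-SVP in the gas phase came out 12.7 kcal/mol too low.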